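`C[C:9](=O)[NH:5][N:4]=[CH2:2]`

The bonds to make and break, C9-N4 and N5-C9, stand in this reaction: `C[C:9](=O)[NH:5][N:4]=[CH2:2]>>C[C:9](=O)[N+:4](=[CH2:2])[NH-:5]`. By its class are meant the steps of two public data sets, computed anew, that share its pattern of bonds formed, broken and changed in order between the same elements.

The starting molecule, `[CH2:2]=[N:4][NH:5][C:9](C)=O`, is the acetyl hydrazone of formaldehyde. Its backbone runs C2, N4, N5, C9. C2 is a methylene end, carrying two hydrogens and joined to N4 by a double bond. N4 bears no hydrogen and has two neighbours, C2 and N5. N5 bears one hydrogen and links N4 to C9. C9 is the carbonyl carbon of the acetyl group: it holds a doubly bonded oxygen and a methyl group, and its link to the chain is N5. The molecule carries no formal charge and has no ring.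

The acetyl group has to change nitrogen. C9 keeps its oxygen and its methyl group, and its nitrogen partner is what changes: N5-C9 breaks and C9-N4 forms, so the acetyl group passes from one nitrogen to the neighbouring one. The bond between the two nitrogens is drawn single on both sides of the arrow, and C2-N4 is drawn double on both sides. The hydrogen on N5 stays where it is, and the methylene end keeps both of its hydrogens.

The product, `[CH2:2]=[N+:4]([NH-:5])[C:9](C)=O`, is an azomethine imine. N4 now has three neighbours, C2, N5 and C9, and bears a positive formal charge. N5 bears its hydrogen and a negative formal charge, and N4 is its sole neighbour among the heavy atoms.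

Electronic energies in the gas phase, barriers from the minimum at the reactant end of the path; both levels on geometries from B3LYP-D3(BJ)/def2-SVP. The barrier of this step: 64.3 kcal/mol at B3LYP/def2-SVP; 64.4 kcal/mol at B3LYP-D3(BJ)/def2-SVP; the move, +0.1 kcal/mol. Of its class 59 steps are computed alike: for them that move has a median of +0.3 kcal/mol, and eight of ten lie between -0.6 kcal/mol and +0.7 kcal/mol: this step lies inside that span. The class's median move, +0.3 kcal/mol, is small: what counts on a next step of this class computed alike is the allowance: the barrier at B3LYP/def2-SVP with the median added came within 0.9 kcal/mol of the barrier at B3LYP-D3(BJ)/def2-SVP in eight of ten or more of these steps. For this step too the sum came within the allowance: 64.6 kcal/mol, 0.2 kcal/mol from its barrier at B3LYP-D3(BJ)/def2-SVP; with nothing added the two barriers lie 0.1 kcal/mol apart; this step is itself among the 59 steps counted.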